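The bonds to be made in `C[C:3](O/[CH:6]=[CH:9]\O)=[C:2]=O>>C[C@@:3]12O[C@@H:6]1[C@H:9](O)[C:2]2=O` are C3-C6 and C9-C2, and those reduced from double to single are C3-C2 and C6-C9. Two carbon-carbon bonds form and two carbon-carbon double bonds become single bonds: this step and the other members of its class, steps that start from one molecule, taken from a public data set and computed anew, share this pattern of bonds. Membership goes by the changing bonds and by which of them share an atom, not by what else the molecule bears; the largest member has 9 non-hydrogen atoms. The reactant is one open-chain molecule with a ketene unit at one end. In that unit, C2 carries the carbonyl oxygen and is doubly bonded to C3. C3 bears a methyl group and an ether oxygen, and this oxygen links C3 to C6. C6 and C9 are the two carbons of an alkene: C6 carries the ether oxygen and one hydrogen, and C9 carries a hydroxyl group and one hydrogen. The alkene is drawn with the ether oxygen and the hydroxyl oxygen on the same side of C6-C9. The product is bicyclic. The new bond C3-C6 closes a three-membered ring of C3, C6 and the ether oxygen. The new bond C9-C2 closes a four-membered ring of carbon atoms, a cyclobutanone, and the two rings share C3-C6. C3 now bears the methyl group, the ring oxygen, C6 and C2, while C2 is the ketone carbon between C3 and C9. C3, C6 and C9 are stereocentres as drawn. Both barriers are electronic energies in the gas phase, counted from the minimum at the reactant end of the path, on geometries from B3LYP-D3(BJ)/def2-SVP. -1.2 kcal/mol: by so much this step's barrier moves from M06-2X/def2-TZVP, 28.9 kcal/mol, to ωB97M-V/def2-TZVP, 27.7 kcal/mol. That move has a median of -0.8 kcal/mol in its class (53 steps computed alike) and runs from -2.1 kcal/mol to +1.3 kcal/mol in eight of ten: this step lies inside that span. The class's median move, -0.8 kcal/mol, is smaller than the allowance, so it is the allowance that counts; for a next step of this class computed alike, add the class's median to its barrier at M06-2X/def2-TZVP and allow 2.1 kcal/mol either way for the barrier at ωB97M-V/def2-TZVP: in the class itself that held for eight of ten or more of the steps. This step itself: 28.9 kcal/mol at M06-2X/def2-TZVP against 27.7 kcal/mol at ωB97M-V/def2-TZVP, 1.2 kcal/mol apart; with the median added 28.1 kcal/mol, 0.4 kcal/mol apart: within the allowance. This step belongs to the 53 steps counted.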